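Bonds to make and break, read off `O=[C:1]1[O:8][C:6](=O)C[CH2:2]1>>O=[C:6]1C[CH2:2]1.O=[C:1]=[O:8]`: C2-C6 forms, C2-C1 breaks, C6-O8 breaks, C1-O8 rises to a double bond. A carbon-carbon bond forms, a carbon-carbon bond breaks, a carbon-oxygen bond breaks and a carbon-oxygen single bond becomes a double bond: this step and the other members of its class, steps that start from one molecule, taken from two public data sets and computed anew, share this pattern of bonds. Of a structure only the changing bonds, and which of them have an atom in common, decide on membership; 10 non-hydrogen atoms is the largest member's size.

The starting molecule is succinic anhydride, one ring of five atoms, with no other partner. Going round it: C1, O8, C6, an unlabelled methylene carbon, C2, and back to C1. C1 and C6 are both carbonyl carbons, each carrying an oxygen outside the ring, and O8 is the ring oxygen bonded to both of them. C2 is a methylene carbon with two hydrogens, bonded to C1 and to the unlabelled methylene. Note for later: C2 and C6 are not neighbours in the drawing, the unlabelled methylene stands between them. At the saddle point the reacting atoms C2, C6, O8 and C1 make a ring of four atoms. Two molecules come out. One is cyclopropanone, a new ring of three carbons, with C6 now the carbonyl carbon bonded to C2. The other is carbon dioxide, with C1 now bearing two double bonds to oxygen and nothing else.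

Counted from the minimum at the reactant end of the path: electronic energies, gas phase, geometries from B3LYP-D3(BJ)/def2-SVP throughout. 79.7 kcal/mol at B3LYP-D3(BJ)/def2-SVP, 81.4 kcal/mol at ωB97M-V/def2-TZVP: this step's barrier moves by +1.7 kcal/mol between the two. Among the 107 steps of its class computed alike the median move is +3.0 kcal/mol; between +0.7 kcal/mol and +5.0 kcal/mol lie eight of ten: this step lies inside that span. To estimate the barrier at ωB97M-V/def2-TZVP of a next step computed alike, take its barrier at B3LYP-D3(BJ)/def2-SVP, add the median of the class and keep 2.3 kcal/mol as allowance; eight of ten or more of the counted steps lay inside. For this step the sum of 79.7 kcal/mol and the median is 82.7 kcal/mol; the barrier at ωB97M-V/def2-TZVP is 81.4 kcal/mol, 1.3 kcal/mol away, within the allowance; without the median the distance is 1.7 kcal/mol. This step belongs to the 107 steps counted.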